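`Nc1[nH][cH:5][cH:6][cH:2]1`

Student: How high is the barrier for this hydrogen shift, and how much does the number depend on the level used for the energy?

Tutor: Begin with the ring in which the bonds change. At the saddle point the reacting atoms H6, C6 and C5 form a ring of three atoms. The hydrogen H6 bridges two neighbouring carbons of the five-membered ring. Here is the whole step with its labels: `Nc1[nH][cH:5][cH:6][cH:2]1>>N[C+]1N[CH2:5][C-:6]=[CH:2]1`.

Read the reactant `Nc1[nH][cH:5][cH:6][cH:2]1` as it is drawn. C6 carries H6, and its ring neighbours are C5 and C2. C5 is bonded to the ring nitrogen that bears a hydrogen. The amino group stands on the carbon on the other side of that nitrogen. In the step C6-H6 breaks and C5-H6 forms. Now read the product `N[C+]1N[CH2:5][C-:6]=[CH:2]1`. C5 holds two hydrogens, C6 has none and is drawn with a negative formal charge, and the carbon bearing the amino group is drawn with a positive formal charge. Two neighbouring atoms exchange a hydrogen, and a neutral ring turns into one drawn with separated charges.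

What does this climb cost, and where does the product lie against the reactant? Every energy needs a convention, and here barriers are counted from the minimum at the reactant end of the path; unless something else is named they are given in electronic energy, in the gas phase, at B3LYP-D3(BJ)/def2-SVP. The geometries of the saddle point and of both minima were optimised at that level. For the climb the calculation gives a barrier of 71.1 kcal/mol in electronic energy above the minimum at the reactant end of the path at B3LYP-D3(BJ)/def2-SVP in the gas phase. For the product side it gives a reaction energy of 53.4 kcal/mol in electronic energy between the minima at the two ends of the path at B3LYP-D3(BJ)/def2-SVP in the gas phase.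

Now your second question. How does the number move when other functionals, with another basis set, are evaluated as single points on those structures? Take one functional after another. With the next functional the calculation gives a barrier of 70.3 kcal/mol in electronic energy above the minimum at the reactant end of the path at M06-2X/def2-TZVP//B3LYP-D3(BJ)/def2-SVP in the gas phase, along with a reaction energy of 53.8 kcal/mol in electronic energy between the minima at the two ends of the path at M06-2X/def2-TZVP//B3LYP-D3(BJ)/def2-SVP in the gas phase. Set against the geometry's own level, going from B3LYP-D3(BJ)/def2-SVP to M06-2X/def2-TZVP//B3LYP-D3(BJ)/def2-SVP, in electronic energy in the gas phase, moves the barrier, counted from the minimum at the reactant end of the path, by 0.7 kcal/mol, which counts as about the same. With the remaining functional the calculation gives a barrier of 68.5 kcal/mol in electronic energy above the minimum at the reactant end of the path at ωB97M-V/def2-TZVP//B3LYP-D3(BJ)/def2-SVP in the gas phase, along with a reaction energy of 51.0 kcal/mol in electronic energy between the minima at the two ends of the path at ωB97M-V/def2-TZVP//B3LYP-D3(BJ)/def2-SVP in the gas phase. Set against the geometry's own level again, going from B3LYP-D3(BJ)/def2-SVP to ωB97M-V/def2-TZVP//B3LYP-D3(BJ)/def2-SVP, in electronic energy in the gas phase, lowers the barrier, counted from the minimum at the reactant end of the path, by 2.6 kcal/mol.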